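The two reactions as drawn are `O=[S:3]1(=O)[CH2:9][CH:1]=[CH:6][C@H:2]1Br>>O=[S:3]=O.Br/[CH:2]=[CH:6]\[CH:1]=[CH2:9]`, the bromo member, and `O=[S:3]1(=O)[CH2:9][CH:1]=[CH:6][C@@H:2]1c1cccc(F)c1>>O=[S:3]=O.Fc1cccc(/[CH:2]=[CH:6]\[CH:1]=[CH2:9])c1`, the 3-fluorophenyl member. Taken from left to right as drawn, each of the two reactions is a cheletropic loss of sulfur dioxide from a 3-sulfolene to a diene.

Both reactions have the same five-membered ring on the left-hand side: S3, C9, C1, C6 and C2, with two oxygens on S3 and a double bond between C1 and C6, and with C9 as a methylene carbon. On each right-hand side stand two molecules: sulfur dioxide, which holds S3, and an open chain of four carbons, C2, C6, C1 and C9, a diene with C9 as its methylene end. The bond changes are the same in the bromo member and the 3-fluorophenyl member. Two bonds break, C9-S3 and C2-S3. C9-C1 rises to a double bond, C6-C2 rises to a double bond, and C1-C6 drops to a single bond. One group is changed: the bromo member has a bromine atom where the 3-fluorophenyl member has a 3-fluorophenyl ring. On the left-hand side that group sits on C2, an atom whose bonds change, bonded to S3 and C6. On the right-hand side it sits on C2 again, the other end of the chain, double-bonded to C6.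

The structures of reactants and products were optimised once, at B3LYP-D3(BJ)/def2-SVP, and both levels use them; the reaction energies compared are electronic ones, for the gas phase; either member's reaction energy is a difference between the separate, relaxed molecules of the two sides: right-hand side less left-hand side; lower means further towards the negative; at 1.0 kcal/mol or less apart, two reaction energies are too close to call. The reaction energies at B3LYP/def2-SVP are -5.0 kcal/mol (the bromo member) and -2.4 kcal/mol (the 3-fluorophenyl member): the bromo member is lower in reaction energy by 2.6 kcal/mol. At B3LYP-D3(BJ)/def2-SVP the bromo member shows a reaction energy of 2.9 kcal/mol, the 3-fluorophenyl member one of 6.3 kcal/mol; the difference comes to 3.4 kcal/mol, and the lower value belongs to the bromo member. The difference, the 3-fluorophenyl member's reaction energy less the bromo member's, is what a formal exchange would cost or give: the 3-fluorophenyl member's reaction forwards together with the bromo member's backwards. The bromo member's reaction energy shifts by +7.9 kcal/mol between B3LYP/def2-SVP and B3LYP-D3(BJ)/def2-SVP; the 3-fluorophenyl member's shifts by +8.7 kcal/mol; the difference was +2.6 kcal/mol and becomes +3.4 kcal/mol: a change of 0.8 kcal/mol. In this class, where 438 pairs of 294 reactions are counted, by size, reaction energies shift by 7.8 kcal/mol in the median and differences change by 0.4 kcal/mol; eight in ten differences change by no more than 1.1 kcal/mol; 334 pairs can be ranked at B3LYP/def2-SVP, and at B3LYP-D3(BJ)/def2-SVP the ranking is unchanged in 312, reversed in none and lost, as too close, in 22; the pairs counted for the class include this pair. Looking ahead to the next pair of this class, take the difference at B3LYP-D3(BJ)/def2-SVP to be its value at B3LYP/def2-SVP: within 1.1 kcal/mol of that value eight times out of ten; the lower member stays the lower in 312 of 334 pairs that can be ranked; for a single reaction energy the median shift is 7.8 kcal/mol: at least twice a difference's 0.4 kcal/mol; whether either level is right in itself, these counts do not say. For this pair the rule is off by 0.8 kcal/mol, a miss within the 1.1 kcal/mol that covers eight pairs in ten; the bromo member stays the lower member, at B3LYP/def2-SVP and at B3LYP-D3(BJ)/def2-SVP.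

How often such an estimate holds was counted on some computed cases of the class; for further cases it may hold less often.

With the geometries unchanged, a better level, ωB97M-V/def2-TZVP, gives reaction energies of +12.7 kcal/mol for the bromo member and +15.9 kcal/mol for the 3-fluorophenyl member.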